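`C=[C:3]=[C:1]=O.N#[C:7][CH:5]=O`

The ring of atoms in which the bonds change, four reacting atoms at the saddle point, is C1, C3, C5 and C7 in this reaction: `C=[C:3]=[C:1]=O.N#[C:7][CH:5]=O>>C=[C:3]([C:1](=O)[C:7]#N)[CH:5]=O`. Two carbon-carbon bonds form, a carbon-carbon bond breaks and a carbon-carbon double bond becomes a single bond: this pattern the step shares with the other members of its class, steps that start from two molecules, all from a public data set, all recomputed at one level. Of a structure only the changing bonds, and which of them have an atom in common, decide on membership; 10 non-hydrogen atoms is the largest member's size.

One partner is propadienone, an unbranched chain of three carbons and one oxygen joined by three consecutive double bonds: a methylene end, then C3, which bears no hydrogen, then C1, which carries the oxygen and likewise no hydrogen. The other partner is formyl cyanide, in which C5 is an aldehyde carbon with its hydrogen and its oxygen, C7 is the carbon of the cyano group, triple-bonded to nitrogen, and C5-C7 is the single bond between them. C1-C7 forms, joining the cyano carbon to the oxygen-bearing end of the chain. C3-C5 forms, joining the aldehyde carbon to the central carbon of the chain. C5-C7 breaks, parting the formyl group from the cyano group, and C1-C3 drops to a single bond. In the product, C3 bears the methylene group, the formyl group and C1; C1 is a carbonyl carbon that bears its oxygen, C3 and the cyano group; C5 bears its hydrogen, its oxygen and C3; and C7 bears its nitrogen and C1.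

One level throughout, B3LYP-D3(BJ)/def2-SVP, geometries and harmonic frequencies included; 298.15 K, ideal gases at 1 atm each; in this class two molecules meet at the saddle point; each barrier is taken from the separated molecules. A Gibbs free energy of activation adds to the electronic barrier the changes in zero-point energy, thermal enthalpy and, times minus the temperature, entropy. The electronic barrier of this step, 20.5 kcal/mol, becomes 33.5 kcal/mol in free energy: the correction amounts to +13.0 kcal/mol. +12.4 kcal/mol is the entropy term by itself: where two molecules moved and turned freely, one unit does so at the saddle point, and the rest has become vibration. In the 186 steps counted for this class the median correction is +13.8 kcal/mol, four in five from +12.2 kcal/mol to +15.2 kcal/mol; this step's correction lies inside that range. The rule to carry over: electronic barrier plus 13.8 kcal/mol gives the barrier in free energy, within 1.6 kcal/mol for at least four in five counted steps. The rule's answer for this step is 34.3 kcal/mol, the calculated barrier 33.5 kcal/mol; they part by 0.8 kcal/mol: inside the margin.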